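Look at the groups on the reacting atoms before anything else. Here is the methylthio member, with labels on the atoms that react: `CS/[CH:3]=[CH:9]/[CH:2]=[CH2:8].CO/[CH:4]=[CH:1]/C=O>>CO[C@@H:4]1[CH2:8][CH:2]=[CH:9][C@H:3](SC)[C@H:1]1C=O`. What sits where? In the diene `[CH2:8]=[CH:2]/[CH:9]=[CH:3]/SC`, the carbon C3 carries the methylthio group. Its neighbour C9 carries a single hydrogen, and so does C2, while C8 is a bare methylene carbon. In the dienophile `CO/[CH:4]=[CH:1]/C=O`, C4 carries a methoxy group and C1 carries a formyl group, and these two carbons are joined by a double bond.

Which bonds must form? You join C8 to C4 and C3 to C1, so two new bonds form, and the reacting atoms make a ring of six atoms. In the drawn product C8-C2 drops to a single bond, C9-C3 drops to a single bond, C4-C1 drops to a single bond, and C2-C9 rises to a double bond. Every member of the series makes the same two new bonds, C8-C4 and C3-C1.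

What differs? Only the group on C3. That group stands directly on a reacting atom, and in the product it sits on the ring carbon next to C1, the carbon with the formyl group. You can sort the four groups by the atom bonded to C3. In the methylthio diene that atom is sulfur. In the methoxy diene `C=C/C=C/OC` it is oxygen, again with a methyl group beyond it. In the nitro diene `C=C/C=C/[N+](=O)[O-]` it is a nitrogen with a formal positive charge and two oxygens, one of them with a formal negative charge. In the trifluoromethyl diene `C=C/C=C/C(F)(F)F` it is a carbon with three fluorines. That gives you two pairs as drawn: one joined through sulfur or oxygen and carrying a methyl group, the other joined through nitrogen or carbon and carrying oxygen or fluorine.

What could you forecast from the drawings alone? The forecaster reasoned that the dienophile is polarized and that C4 is its electron-poor end. The forecaster argued that a donor on C3 would make C8 the nucleophilic end of the diene. It reasoned that C8 would then bond to the electrophilic C4 and that the polarization of both partners would be matched. The gap between the diene's filled orbital and the dienophile's empty one was expected to be small, and the barrier was expected to be low. The forecaster judged that methylthio would be the stronger activator because sulfur would be more polarizable and would raise the filled orbital more than oxygen. Methylthio should therefore come lowest, with methoxy next.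

For an acceptor on C3 the forecaster reasoned that C8 would be the electrophilic end of the diene. It thought that C8 would still be forced onto the electrophilic C4, so the polarization would be mismatched. The pairing would then have to rely on the weaker crossed orbital interaction. The forecaster judged that nitro would suffer the largest penalty because it would polarize the diene most. It reasoned that trifluoromethyl withdraws only inductively and that the mismatch would cost less there. Trifluoromethyl should thus sit below nitro.

Now to the calculation. The level is ωB97M-V/def2-TZVP//B3LYP-D3(BJ)/def2-SVP in the gas phase, the energies are given in electronic energy and a barrier is counted from the separated molecules, unless something else is named. The members are compared by their exo transition states, and the endo ones are left out. The blind forecast that the barriers would rise in the order the methylthio member, the methoxy member, the trifluoromethyl member and the nitro member holds as far as the calculation tells them apart: in rising order of the barrier in electronic energy above the separated molecules at ωB97M-V/def2-TZVP//B3LYP-D3(BJ)/def2-SVP in the gas phase: the methylthio member, 22.2 kcal/mol, and the methoxy member, 22.6 kcal/mol, about the same; the nitro member, 24.1 kcal/mol, and the trifluoromethyl member, 24.8 kcal/mol, about the same. Across the series you have a range of 2.6 kcal/mol between the lowest and the highest value of the barrier in electronic energy above the separated molecules at ωB97M-V/def2-TZVP//B3LYP-D3(BJ)/def2-SVP in the gas phase in the series.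

Which other quantity moves from member to member along with these barriers? Take the reaction energy to begin with. In rising order of the reaction energy in electronic energy between the separate, relaxed molecules of the two sides at ωB97M-V/def2-TZVP//B3LYP-D3(BJ)/def2-SVP in the gas phase: the trifluoromethyl member, -39.0 kcal/mol, and the nitro member, -38.2 kcal/mol, about the same; the methylthio member, -36.7 kcal/mol; the methoxy member, -32.8 kcal/mol. Does the reaction energy go along with the barrier here?

Among the four members, in every pair that differs in both, the lower barrier in electronic energy above the separated molecules at ωB97M-V/def2-TZVP//B3LYP-D3(BJ)/def2-SVP in the gas phase goes with the higher reaction energy between the separate, relaxed molecules of the two sides.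

Now the new bonds at the transition state. Begin with C8-C4. In rising order of the length of C8-C4 at the transition state: the methylthio member, 1.88 Å, and the methoxy member, 1.90 Å, about the same; the nitro member, 2.04 Å, and the trifluoromethyl member, 2.05 Å, about the same. And the distance C8-C4 at the transition state, does it go along with the barrier?

Among the four members, in every pair that differs in both, the lower barrier in electronic energy above the separated molecules at ωB97M-V/def2-TZVP//B3LYP-D3(BJ)/def2-SVP in the gas phase goes with the shorter C8-C4 distance at the transition state.

Turn to C3-C1. You read C3-C1 measuring 2.78 Å at the transition state of the methylthio member and C3-C1 measuring 2.30 Å at the transition state of the nitro member. Beside these stand C3-C1 measuring 2.33 Å at the transition state of the trifluoromethyl member and C3-C1 measuring 2.81 Å at the transition state of the methoxy member. Does the distance C3-C1 go along with the barrier?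

Among the four members, in every pair that differs in both, the lower barrier in electronic energy above the separated molecules at ωB97M-V/def2-TZVP//B3LYP-D3(BJ)/def2-SVP in the gas phase goes with the longer C3-C1 distance at the transition state.

Next comes the bond order of the same two new bonds. For this, bond orders are Wiberg bond orders in the IAO basis, at B3LYP-D3(BJ)/def2-SVP. In rising order of the share of its change in bond order that C8-C4 has made at the transition state: the nitro member, 47%, and the trifluoromethyl member, 47%, about the same; the methoxy member, 55%, and the methylthio member, 57%, about the same. The partner bond gives a second list. In rising order of the share of its change in bond order that C3-C1 has made at the transition state: the methoxy member, 15%, and the methylthio member, 17%, about the same; the nitro member, 33%, and the trifluoromethyl member, 34%, about the same.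

What about the pair joined through sulfur and oxygen? C8-C4 is further along than C3-C1 at the transition state of the methylthio member, and at the transition state of the methoxy member, C8-C4 is further along than C3-C1. And where does each transition state stand on its path? The transition state of the methylthio member is early, and the transition state of the methoxy member is early. For the other pair, the transition state of the nitro member is early, while the transition state of the trifluoromethyl member is central.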